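`CC[CH:3](N)[NH:5][CH3:6]`

Three bonds carry the change in this step: C3-H3 breaks, C6-H6 breaks, and H3-H6 forms. The whole event is written as `CC[CH:3](N)[NH:5][CH3:6]>>CC[C-:3](N)[NH+:5]=[CH2:6].[H][H]`. In the reactant `CC[CH:3](N)[NH:5][CH3:6]`, C3 bears an ethyl group, an amino group, the hydrogen H3 and the nitrogen N5; N5 in turn bears the methyl carbon C6, from which H6 departs. The two hydrogens thus leave from the two carbons that flank N5, and they leave as the hydrogen molecule `[H][H]`. What stays is `[CH2:6]=[NH+:5][C-:3](N)CC`, drawn with a negative formal charge on C3, a positive formal charge on N5 and a double bond from N5 to the methylene carbon C6. At the saddle point the reacting atoms form a ring of five atoms: C3, N5, C6, H6 and H3.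

The case is of interest here for what it shows about one number under several treatments. The saddle point and the minima on both sides of it were optimised once, and every other level enters as a single point on those geometries. As a convention for what comes next, the level is B3LYP-D3(BJ)/def2-SVP in the gas phase and the energies are given in electronic energy, unless something else is named; a barrier is counted from the minimum at the reactant end of the path. How high is the barrier at the level of the geometries, and what do the other three levels make of the same set of structures? How large is the reaction energy in each case? Which way, and by how much, does each of the two triple-zeta levels move the barrier?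

For the climb to the five-membered ring, the calculation gives that the barrier in electronic energy above the minimum at the reactant end of the path in the gas phase, always with the saddle point and the minima on both sides as optimised at B3LYP-D3(BJ)/def2-SVP, comes to 60.8 kcal/mol at B3LYP-D3(BJ)/def2-SVP, 63.0 kcal/mol at B3LYP/def2-SVP, 69.8 kcal/mol at M06-2X/def2-TZVP and 69.3 kcal/mol at ωB97M-V/def2-TZVP.

The reaction energies are taken in the same order of levels. At the geometries' own level the calculation gives a 50.5 kcal/mol reaction energy in electronic energy between the minima at the two ends of the path at B3LYP-D3(BJ)/def2-SVP in the gas phase. With the dispersion term left out, it gives a 50.8 kcal/mol reaction energy in electronic energy between the minima at the two ends of the path at B3LYP/def2-SVP//B3LYP-D3(BJ)/def2-SVP in the gas phase. The third level yields a 55.4 kcal/mol reaction energy in electronic energy between the minima at the two ends of the path at M06-2X/def2-TZVP//B3LYP-D3(BJ)/def2-SVP in the gas phase. The fourth yields a 57.3 kcal/mol reaction energy in electronic energy between the minima at the two ends of the path at ωB97M-V/def2-TZVP//B3LYP-D3(BJ)/def2-SVP in the gas phase.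

There remain the differences in the barrier, each set against the level of the optimisation. As for the dispersion term, at B3LYP-D3(BJ)/def2-SVP, in electronic energy, the D3(BJ) dispersion term lowers the barrier, counted from the minimum at the reactant end of the path, by 2.2 kcal/mol. For the next level in the series, set against B3LYP-D3(BJ)/def2-SVP, M06-2X/def2-TZVP//B3LYP-D3(BJ)/def2-SVP raises the barrier, counted from the minimum at the reactant end of the path, by 9.0 kcal/mol, both in electronic energy in the gas phase. What is shown concerns these four levels and this one saddle point, and no ranking among them is offered. For the remaining level, set against B3LYP-D3(BJ)/def2-SVP, ωB97M-V/def2-TZVP//B3LYP-D3(BJ)/def2-SVP raises the barrier, counted from the minimum at the reactant end of the path, by 8.5 kcal/mol, both in electronic energy in the gas phase.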